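The forecaster saw the structures, the bonds that change, the level, the medium and what was asked, and it saw no number of the calculation. The step as drawn runs `CC(C)(C)[N+:3](=[CH2:9])[O-:4].FC(F)(F)C(F)(F)[CH:8]=[CH2:5]>>CC(C)(C)[N:3]1[CH2:9][CH2:5][C@H:8](C(F)(F)C(F)(F)F)[O:4]1`. As drawn, from left to right, this step is a 1,3-dipolar cycloaddition of a nitrone to an alkene. Partner A is `[CH2:9]=[N+:3]([O-:4])C(C)(C)C`, which bears N3, O4 and C9, and partner B is `[CH2:5]=[CH:8]C(F)(F)C(F)(F)F`, which bears C5 and C8. In the drawing, N3 carries the tert-butyl group and C8 carries the pentafluoroethyl group, while C5 is the unsubstituted end of the alkene. Two bonds form, C9-C5 and O4-C8, and the product is a ring of five atoms: N3, C9, C5, C8 and O4. C9-N3 drops to a single bond, and C5-C8 drops to a single bond.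

From these structures the forecaster reasoned that the pentafluoroethyl group would pull down the orbitals of the alkene. It expected the filled orbital of the nitrone to meet the empty orbital of the alkene. The forecaster reasoned that this activation would set the height of the barrier, and it guessed a figure for the climb from the complex of the two partners. The forecaster expected C9-C5 to be the more advanced bond, since C5 should bear the larger coefficient in the empty orbital of the alkene. It expected O4-C8 to lag and to stay noticeably longer at the transition state, since the carbon-oxygen contact should be the weaker one. It guessed a length for each of these two bonds. The forecaster reasoned that forming two sigma bonds from two pi systems should release energy, and it concluded that the transition state would be early.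

Now the calculation. How high is the climb? The setting, unless another is named: electronic energy, ωB97M-V/def2-TZVP//B3LYP-D3(BJ)/def2-SVP, the gas phase, with a barrier measured from the complex of the two partners. The calculation gives a barrier that comes to 15.3 kcal/mol in electronic energy above the complex of the two partners at ωB97M-V/def2-TZVP//B3LYP-D3(BJ)/def2-SVP in the gas phase. The blind forecast of 15.5 kcal/mol for the barrier in electronic energy above the complex of the two partners at ωB97M-V/def2-TZVP//B3LYP-D3(BJ)/def2-SVP in the gas phase proved 0.2 kcal/mol too high, which counts as a hit.

What does it cost to bring the two partners into the shape of the saddle point? The electronic distortion energy of partner A at B3LYP-D3(BJ)/def2-SVP in the gas phase, 12.5 kcal/mol, and that of partner B, 11.8 kcal/mol, are about the same. Against those costs stands an electronic interaction energy of -19.9 kcal/mol between the two distorted partners at the transition state at B3LYP-D3(BJ)/def2-SVP in the gas phase. The path has a single stage. Its two ends are separated by a reaction energy of -29.0 kcal/mol in electronic energy between the minima at the two ends of the path at ωB97M-V/def2-TZVP//B3LYP-D3(BJ)/def2-SVP in the gas phase.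

Next come the geometry and the new bonds. The optimised structure has a C9-C5 distance of 2.08 Å at the transition state. The forecast of 2.15 Å for C9-C5 proved 0.07 Å too long, which counts as a hit. The second new bond stands at an O4-C8 distance of 2.17 Å. The forecast of 2.35 Å for O4-C8 proved 0.18 Å too long. The finished ring has a C9-C5 distance of 1.54 Å at the product end of the path and an O4-C8 distance of 1.42 Å.

The charges are IAO charges and the bond orders are of Wiberg's kind, in the IAO basis, at B3LYP-D3(BJ)/def2-SVP. The two new bonds appear as C9-C5 with a bond order of 0.45 at the transition state and O4-C8 with a bond order of 0.33. The bonds of the starting partners appear as C9-N3 with a bond order of 1.35, C5-C8 with a bond order of 1.49 and N3-O4 with a bond order of 1.25.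

The charges are best read in pairs. The path opens with a charge of -0.26 e on C9 at the reactant end of the path and comes to a charge of -0.18 e on C9 at the transition state. The oxygen of partner A shows a charge of -0.52 e on O4 at the reactant end of the path and then a charge of -0.43 e on O4 at the transition state. Partner B pairs a charge of -0.26 e on C5 at the reactant end of the path with a charge of -0.30 e on C5 at the transition state. Its other reacting atom pairs a charge of -0.16 e on C8 at the reactant end of the path with a charge of -0.14 e on C8 at the transition state.

How far have the bonds come? C9-C5 stands at 45% of its change in bond order, and O4-C8 stands at 33% of its change in bond order. The two forming bonds have made 39% of their change in bond order on average, with a synchronicity of 0.84 at the transition state. On the look of the saddle point, the blind forecast that the transition state would be early holds: the saddle point is early.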